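`C[Se@@:8]([CH2:6][C:9](c1ncco1)=[CH2:4])=[O:2]>>C[Se:8][O:2][CH2:4][C:9](c1ncco1)=[CH2:6]`

`C[Se@@:8]([CH2:6][C:9](C(F)(F)C(F)(F)F)=[CH2:4])=[O:2]>>C[Se:8][O:2][CH2:4][C:9](C(F)(F)C(F)(F)F)=[CH2:6]`

The two reactions drawn here belong to one class: read from left to right, each is a [2,3]-sigmatropic rearrangement of an allylic sulfoxide or selenoxide (the Mislow-Evans type).

One group separates these two drawings: the oxazol-2-yl member has an oxazol-2-yl ring on C9, and the pentafluoroethyl member has a pentafluoroethyl group on that carbon. The rest of the starting molecule is shared. It is an allyl methyl selenoxide: the selenium atom Se8 carries a methyl group and a doubly bonded oxygen, O2, and it is tied through the methylene carbon C6 to C9. C9 in turn carries the terminal methylene carbon C4 through a double bond.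

In both reactions, the new bond C4-O2 forms and C6-Se8 breaks. C4-C9 drops to a single bond, C9-C6 rises to a double bond, and Se8-O2 drops to a single bond. The five reacting atoms, O2, Se8, C6, C9 and C4, form a ring at the transition state.

The changed group sits on the middle carbon of the allyl unit. C9 is neighbour to C4 and to C6, the two carbons where a bond forms and a bond breaks, and it is itself in neither of those bonds. In each product, the methyl-bearing selenium hangs on O2, O2 is bonded to C4, and C9 carries the new terminal methylene carbon C6 beside its group.

The level and the medium stay the same throughout: B3LYP-D3(BJ)/def2-SVP, in the gas phase; one set of geometries, from B3LYP-D3(BJ)/def2-SVP, serves both kinds of energy, and the harmonic frequencies come from there too; which barrier is the lower is said only for gaps over 1.0 kcal/mol; the two barriers have the same kind of zero: the reactant at its lowest located minimum; a free energy here means 298.15 K and an ideal gas at 1 atm for every molecule.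

For the oxazol-2-yl member the barrier in electronic energy is 9.2 kcal/mol, for the pentafluoroethyl member it is 7.2 kcal/mol: the pentafluoroethyl member has the lower barrier, by 2.0 kcal/mol.

In free energy one finds a barrier of 9.9 kcal/mol for the oxazol-2-yl member and of 8.3 kcal/mol for the pentafluoroethyl member; the gap is 1.6 kcal/mol, and the lower barrier is the pentafluoroethyl member's.

The change from electronic energy to free energy moves the oxazol-2-yl member's barrier by +0.7 kcal/mol and the pentafluoroethyl member's by +1.1 kcal/mol; the gap between the two, counted as the pentafluoroethyl member's barrier less the oxazol-2-yl member's, changes from -2.0 kcal/mol to -1.6 kcal/mol, by 0.4 kcal/mol.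

For the 155 pairs counted in this class, which 130 reactions make up, the median size of a barrier's move is 0.3 kcal/mol, that of a gap's move 0.4 kcal/mol; 1.0 kcal/mol or less is the move of eight gaps in ten; of the 99 pairs whose gap is called in electronic energy, the order in free energy is the same in 86, the reverse in none and too close to call in 13; the class's count takes in this pair too.

If a further pair of this class is in question, the gap in electronic energy carries over to free energy as it is, within 1.0 kcal/mol in eight cases of ten; a barrier's own median move, 0.3 kcal/mol, does not exceed a gap's 0.4 kcal/mol; what is counted is what the change of the kind of energy does to a pair's gap, not the error of the harmonic treatment.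

With 0.4 kcal/mol, the move of this pair's gap lies within the allowance of 1.0 kcal/mol; and the order stands: the lower barrier is the pentafluoroethyl member's in electronic energy and in free energy.

How often such an estimate holds was counted on some computed cases of the class; for further cases it may hold less often.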